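A: Read the groups off the drawing: `c1([N+]([O-])=O)ccc(C[N:5](C[C@@H]2CCN(C(O2)=O)C)Cc2ccccc2)cc1.[CH3:4][Cl:2]>>CN1CC[C@@H](C[N@+:5](Cc2ccccc2)(Cc2ccc([N+](=O)[O-])cc2)[CH3:4])OC1=O.[Cl-:2]`. N5 is a tertiary amine nitrogen carrying a benzyl group, a para-nitrobenzyl group and a methylene that joins it to the ring of the cyclic carbamate. C4 is a methyl carbon bonded to Cl2.

B: Which bonds change?

A: N5-C4 forms and C4-Cl2 breaks. In the product N5 bears a formal positive charge and Cl2 is a chloride anion. What happens here is an SN2 attack on an alkyl halide by a tertiary amine.

B: What should one expect from the structures alone?

A: The forecaster reasoned that charge would separate in this step and that only the substrate itself could stabilise the growing ion pair. It reasoned that the para-nitrobenzyl group would lower the nucleophilicity of the lone pair and push the barrier up, while the large polarizable framework should pull it down.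

B: And the geometry?

A: The forecaster expected the groups on N5 to resist close approach and keep the forming bond longer than with a small amine. N5-C4 should remain longer than its final value. The forecaster expected C4-Cl2 to be stretched beyond its normal length.

B: What does the saddle point look like?

A: The optimised structure has 1.93 Å for N5-C4 and 2.34 Å for C4-Cl2 at the saddle. Beside these stand a C4-Cl2 distance of 1.78 Å in the path's first minimum and an N5-C4 distance of 1.50 Å at the product end of the path. The blind guess of 2.00 Å for N5-C4 at the saddle turned out 0.07 Å too long. On the breaking bond, the guess of 2.40 Å for C4-Cl2 came out 0.06 Å too long.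

B: And the bonding at that point?

A: Charges and Wiberg bond orders were computed with GFN2-xTB. The calculation assigns an N5-C4 bond order of 0.43 in the transition state and a C4-Cl2 bond order of 0.49.

B: How high is the climb?

A: OrbMol v2 (a neural network potential) gave both energies and geometries. Gas-phase free energy (298 K, 1 atm, low modes treated after Grimme) is meant, measured from the complex of the two partners, except where stated. The step faces a barrier of 37.9 kcal/mol. The blind guess of 27.0 kcal/mol for the barrier turned out 10.9 kcal/mol too low. The path was traced from one starting conformer. The potential imitates ωB97M-V/def2-TZVPD.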